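Look at the drawing with me: `N#C[C:1]1=[CH:7][CH:8]=[CH:6]C1.C[C:5]#[C:3]C#N>>C[C:5]1=[C:3](C#N)[C@H:6]2C[C@:1]1(C#N)[CH:7]=[CH:8]2`. What sits on the reacting atoms? In the five-membered ring, C1 carries a cyano group and C6 carries a hydrogen, and a methylene links the two. On the alkyne, C5 carries a methyl group and C3 carries a cyano group.

The step drawn here, read from left to right, is a Diels-Alder reaction with an alkyne as the dienophile.

Which bonds have to change? Two bonds form, C1-C5 and C6-C3. C7-C8 rises to a double bond, C1-C7 and C8-C6 each drop to a single bond, and C5-C3 drops from a triple to a double bond.

What would you expect for the climb, with only these structures in hand? The forecaster reasoned that the two cyano groups would leave both partners electron-poor. It reasoned that this pairing would remove much of the charge-transfer stabilisation that normally lowers such a barrier. The forecaster judged the pairing of C1 with C5 to be electronically unfavourable. It thought an alkyne a stiffer dienophile than the matching alkene. On the credit side the ring should already be locked in the reactive shape, and the new bonds should be short and strong. The forecaster concluded that the penalties would outweigh these gains.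

And the energy of the whole change? The forecaster expected the trade of a triple bond and a conjugated diene for two single bonds and two isolated double bonds to be clearly exothermic. The bicyclic framework should give some of that back, and the cyano group on C1 should lose its conjugation.

Before any energy, settle the terms: here the level is ωB97M-V/def2-TZVP//B3LYP-D3(BJ)/def2-SVP in the gas phase, energies are told in electronic energy and a barrier is measured from the separated molecules, save where something else is named. How high is the climb? The calculation arrives at a barrier of 19.5 kcal/mol above the separated molecules, in electronic energy at ωB97M-V/def2-TZVP//B3LYP-D3(BJ)/def2-SVP in the gas phase. On the barrier, the blind forecast of 24.0 kcal/mol for the barrier in electronic energy above the separated molecules at ωB97M-V/def2-TZVP//B3LYP-D3(BJ)/def2-SVP in the gas phase was 4.5 kcal/mol too high.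

From which point do you count? Start from the other zero and you have a barrier of 25.0 kcal/mol above the complex of the two partners, in electronic energy at ωB97M-V/def2-TZVP//B3LYP-D3(BJ)/def2-SVP in the gas phase. And on the footing of the geometries themselves? Counted from the complex of the two partners the barrier in electronic energy at B3LYP-D3(BJ)/def2-SVP in the gas phase is 7.0 kcal/mol higher than counted from the separated molecules. The depth of the complex is no sharp number here: in a double-zeta basis close partners borrow each other's basis functions, and that lowers both the complex and the transition state by a few kcal/mol against the separated molecules.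

Now, what does a change of method do? The barrier in electronic energy above the separated molecules in the gas phase, always with the saddle point and the minima on both sides as optimised at B3LYP-D3(BJ)/def2-SVP, comes to 15.7 kcal/mol at B3LYP-D3(BJ)/def2-SVP, 14.6 kcal/mol at B3LYP-D3(BJ)/6-31G(d), 18.5 kcal/mol at B3LYP-D3(BJ)/def2-TZVP, 13.2 kcal/mol at PBE0-D3(BJ)/def2-SVP and 19.5 kcal/mol at ωB97M-V/def2-TZVP. Take the basis sets in turn. Set against B3LYP-D3(BJ)/def2-SVP, B3LYP-D3(BJ)/6-31G(d)//B3LYP-D3(BJ)/def2-SVP lowers the barrier, counted from the separated molecules, by 1.1 kcal/mol; both barriers are in electronic energy in the gas phase. Next, set against B3LYP-D3(BJ)/def2-SVP, B3LYP-D3(BJ)/def2-TZVP//B3LYP-D3(BJ)/def2-SVP raises the barrier, counted from the separated molecules, by 2.8 kcal/mol; both barriers are in electronic energy in the gas phase. Swap the functional, and set against B3LYP-D3(BJ)/def2-SVP, PBE0-D3(BJ)/def2-SVP//B3LYP-D3(BJ)/def2-SVP lowers the barrier, counted from the separated molecules, by 2.5 kcal/mol; both barriers are in electronic energy in the gas phase.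

Where does the step lead? The path closes with a -28.7 kcal/mol reaction energy between the minima at the two ends of the path, in electronic energy at ωB97M-V/def2-TZVP//B3LYP-D3(BJ)/def2-SVP in the gas phase. You also find a -22.5 kcal/mol reaction energy between the minima at the two ends of the path, in electronic energy at B3LYP-D3(BJ)/def2-SVP in the gas phase. The separate molecules come to a -34.2 kcal/mol reaction energy between the separate, relaxed molecules of the two sides, in electronic energy at ωB97M-V/def2-TZVP//B3LYP-D3(BJ)/def2-SVP in the gas phase. The blind forecast of -30.0 kcal/mol for the reaction energy in electronic energy between the separate, relaxed molecules of the two sides at ωB97M-V/def2-TZVP//B3LYP-D3(BJ)/def2-SVP in the gas phase was 4.2 kcal/mol too high.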